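What barrier, what forming-bond lengths and what kind of transition state belong to the step `COc1ccc([N:4]=[N+:8]=[N-:7])cc1.CS[C:5]#[CH:1]>>COc1ccc(-[n:4]2[n:8][n:7][c:5](SC)[cH:1]2)cc1`?

The forecaster reasoned that the para-methoxyphenyl group should raise the electron density on the azide and make it a somewhat better nucleophile, but mistook N7 for the nucleophilic end, which in an azide is the substituted nitrogen, here N4.

The step drawn here, read from left to right, is a 1,3-dipolar cycloaddition of an azide to an alkyne.

Partner A is `COc1ccc([N:4]=[N+:8]=[N-:7])cc1`, which bears N4, N7 and N8, and partner B is `[CH:1]#[C:5]SC`, which bears C1 and C5.

In partner A, N4 is bonded to the benzene ring, N8 stands in the middle of the chain of three nitrogens, and N7 is the free end of that chain. In partner B, the methylthio group sits on C5 and the hydrogen sits on C1. Two bonds form, N4-C1 and N7-C5. The product holds a five-membered ring of three nitrogens and two carbons, and the methoxyphenyl ring and the methylthio group remain as its substituents.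

The forecaster argued that the methylthio group should donate into the triple bond, which would leave C1 the more electron-rich alkyne carbon and C5 the relatively electron-poor one. Having taken N7 for the nucleophilic end, it expected the attack of N7 on C5 to be the main interaction, and it expected N7-C5 to be somewhat more advanced than N4-C1 at the transition state. The forecaster concluded that N7-C5 would therefore be the shorter forming bond and N4-C1 the longer one. The forecaster reasoned that an electron-rich dipole meeting an electron-rich alkyne would be a poorly matched pairing, so that the barrier should be on the high side. The forecaster judged that both forming bonds would still be far from their final lengths and that the alkyne would be only modestly bent, so it concluded that the transition state would be early.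

Now to the calculation, beginning with the saddle point itself. The optimised structure has a single imaginary frequency of 404i cm-1. Of the stretching of the two forming bonds in the imaginary mode, N4-C1 makes up 41%, and of the stretching of the two forming bonds in the imaginary mode, N7-C5 makes up 59%.

How far apart are the reacting atoms at this point? Between N4 and C1 the optimised structure has an N4-C1 distance of 2.14 Å at the transition state. The forecast of 2.28 Å for N4-C1 turned out 0.14 Å too long, which counts as a hit. Between N7 and C5 the same structure has an N7-C5 distance of 2.24 Å. The forecast of 2.16 Å for N7-C5 turned out 0.08 Å too short, which counts as a hit. N4-C1 at the transition state, 2.14 Å, is shorter than N7-C5, 2.24 Å. The forecast that N7-C5 would be the shorter forming bond did not hold. In the finished ring the calculation has an N4-C1 distance of 1.37 Å at the product end of the path and an N7-C5 distance of 1.36 Å.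

How far have the bonds come at the saddle point? By bond order is meant the Wiberg bond order in the IAO basis, by charge the IAO charge, at B3LYP-D3(BJ)/def2-SVP. The two new bonds have a bond order of 0.29 for N4-C1 at the transition state and a bond order of 0.27 for N7-C5. Two multiple bonds stand beside them, with a bond order of 2.15 for N8-N7 and a bond order of 2.45 for C1-C5. N4-C1 stands at 24% of its change in bond order, and N7-C5 stands at 21% of its change in bond order. N4-C1 and N7-C5 are about equally far along at the transition state. The two forming bonds have made 22% of their change in bond order on average at the transition state. The blind forecast that the transition state would be early holds: the saddle point is early. Along the path the bonds change in one stage.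

Which pair of frontier orbitals lies closest? The gap from the HOMO of partner B to the LUMO of partner A at B3LYP-D3(BJ)/def2-SVP, 5.3 eV, is smaller than the gap from the HOMO of partner A to the LUMO of partner B at B3LYP-D3(BJ)/def2-SVP, 5.7 eV.

What does it cost to bring the two molecules into this geometry? Here the level is ωB97M-V/def2-TZVP//B3LYP-D3(BJ)/def2-SVP in the gas phase, energies are told in free energy (harmonic, 1 atm) and a barrier is measured from the complex of the two partners, save where something else is named. The price of deforming each partner comes first. The electronic distortion energy of partner B at B3LYP-D3(BJ)/def2-SVP in the gas phase, 7.9 kcal/mol, is smaller than that of partner A, 17.3 kcal/mol. Against this cost stands an electronic interaction energy of -12.0 kcal/mol between the two distorted partners at the transition state at B3LYP-D3(BJ)/def2-SVP in the gas phase.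

The whole step, from one minimum to the other, comes to a reaction energy of -58.5 kcal/mol at ωB97M-V/def2-TZVP//B3LYP-D3(BJ)/def2-SVP in the gas phase, in free energy (harmonic, 1 atm), between the minima at the two ends of the path.

That leaves the height of the climb in free energy. One set of structures, the saddle point and the minima on both sides as optimised at B3LYP-D3(BJ)/def2-SVP, gives a barrier in free energy (harmonic, 1 atm) above the complex of the two partners in the gas phase of 21.1 kcal/mol at B3LYP-D3(BJ)/def2-SVP, 20.6 kcal/mol at B3LYP/6-31G(d), 19.9 kcal/mol at B3LYP-D3(BJ)/6-31G(d), 23.1 kcal/mol at B3LYP-D3(BJ)/def2-TZVP and 25.1 kcal/mol at ωB97M-V/def2-TZVP. The blind forecast of 26.0 kcal/mol for the barrier in free energy (harmonic, 1 atm) above the complex of the two partners at ωB97M-V/def2-TZVP//B3LYP-D3(BJ)/def2-SVP in the gas phase turned out 0.9 kcal/mol too high, which counts as a hit.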